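A: The bonds to name in `CO[C@@H:2]1[C:1](=O)[CH:8]=[C:9]1c1ccc(Cl)cc1>>CO/[CH:2]=[C:9](/c1ccc(Cl)cc1)[CH:8]=[C:1]=O` are C1-C2, C1-C8, C9-C2 and C8-C9. C1-C2 breaks. C1-C8 rises to a double bond, C9-C2 rises to a double bond, and C8-C9 drops to a single bond.

B: What does the drawn reactant look like around those atoms?

A: The ring as drawn has four atoms: C1, C2, C9 and C8. C1 carries the oxygen, C2 the methoxy group, and C9 the chlorophenyl group. Each keeps its group in the open chain on the right, with C2 and C1 at its two ends.

A: As drawn, from left to right, this step is an electrocyclic ring opening of a cyclobutenone to a vinylketene.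

B: Where was the geometry found?

A: The saddle point and the minima on both sides were optimised at B3LYP-D3(BJ)/def2-SVP. Every other level is a single point on those geometries.

B: Then two things are open. How high is the barrier to opening the ring, and how far does that number differ from level to level?

A: What follows is electronic energy at B3LYP-D3(BJ)/def2-SVP in the gas phase wherever nothing else is named, with each barrier counted from the reactant at its lowest located minimum.

B: Shifts before barriers, then. What does going to B3LYP-D3(BJ)/def2-TZVP do?

A: In the calculation, set against B3LYP-D3(BJ)/def2-SVP, B3LYP-D3(BJ)/def2-TZVP//B3LYP-D3(BJ)/def2-SVP lowers the barrier, counted from the reactant at its lowest located minimum, by 1.2 kcal/mol, both in electronic energy in the gas phase.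

B: And M06-2X/6-311+G(d,p)?

A: For that one, set against B3LYP-D3(BJ)/def2-SVP, M06-2X/6-311+G(d,p)//B3LYP-D3(BJ)/def2-SVP raises the barrier, counted from the reactant at its lowest located minimum, by 3.3 kcal/mol, both in electronic energy in the gas phase.

B: And M06-2X/6-31G(d)?

A: Here, set against B3LYP-D3(BJ)/def2-SVP, M06-2X/6-31G(d)//B3LYP-D3(BJ)/def2-SVP raises the barrier, counted from the reactant at its lowest located minimum, by 4.4 kcal/mol, both in electronic energy in the gas phase.

B: And PBE0-D3(BJ)/def2-TZVP?

A: Computed for the same saddle point, set against B3LYP-D3(BJ)/def2-SVP, PBE0-D3(BJ)/def2-TZVP//B3LYP-D3(BJ)/def2-SVP raises the barrier, counted from the reactant at its lowest located minimum, by 1.5 kcal/mol, both in electronic energy in the gas phase.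

B: Now the barriers themselves, in that order, with the geometry's own level in front.

A: The barrier in electronic energy above the reactant at its lowest located minimum in the gas phase, always with the saddle point and the minima on both sides as optimised at B3LYP-D3(BJ)/def2-SVP, comes to 33.2 kcal/mol at B3LYP-D3(BJ)/def2-SVP, 32.0 kcal/mol at B3LYP-D3(BJ)/def2-TZVP, 36.5 kcal/mol at M06-2X/6-311+G(d,p), 37.6 kcal/mol at M06-2X/6-31G(d) and 34.7 kcal/mol at PBE0-D3(BJ)/def2-TZVP.

B: What separates the two sides of the step, level by level?

A: The geometry's own level has a reaction energy in electronic energy between the separate, relaxed molecules of the two sides at B3LYP-D3(BJ)/def2-SVP in the gas phase that comes to -3.4 kcal/mol. Next comes a reaction energy in electronic energy between the separate, relaxed molecules of the two sides at B3LYP-D3(BJ)/def2-TZVP//B3LYP-D3(BJ)/def2-SVP in the gas phase that comes to -4.6 kcal/mol.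

B: And the remaining three levels, in the same order?

A: The step has a reaction energy in electronic energy between the separate, relaxed molecules of the two sides at M06-2X/6-311+G(d,p)//B3LYP-D3(BJ)/def2-SVP in the gas phase that comes to -2.4 kcal/mol. Then stands a reaction energy in electronic energy between the separate, relaxed molecules of the two sides at M06-2X/6-31G(d)//B3LYP-D3(BJ)/def2-SVP in the gas phase that comes to -0.3 kcal/mol. The last entry is a reaction energy in electronic energy between the separate, relaxed molecules of the two sides at PBE0-D3(BJ)/def2-TZVP//B3LYP-D3(BJ)/def2-SVP in the gas phase that comes to 0.0 kcal/mol.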